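Take the bonds to be made and broken in `C/[N:5]=[CH:2]/[C:1]([N+](=O)[O-])=[CH:3]\[O:9][C:4](C)=O>>C[N:5](/[CH:2]=[C:1](/[N+](=O)[O-])[CH:3]=[O:9])[C:4](C)=O`: N5-C4 forms and O9-C4 breaks. The step drawn here, read from left to right, is a 1,5-shift of an acyl group from oxygen to nitrogen. The reactant is an open chain. N5 is an imine nitrogen: it carries a methyl group and is double-bonded to C2. C2 bears one hydrogen and is joined by a single bond to C1. C1 carries the nitro group and is double-bonded to C3, which bears one hydrogen and O9. O9 is the single-bonded oxygen of an enol acetate: it links C3 to C4, and C4 carries a methyl group and its carbonyl oxygen. Between O9 and N5, the chain runs through C3, C1 and C2. The double bonds shift along that chain: N5-C2 drops to a single bond, C2-C1 rises to a double bond, C1-C3 drops to a single bond, and C3-O9 rises to a double bond. In the product, N5 is an amide nitrogen bearing the acetyl group, and C3 is an aldehyde carbon with O9 as its carbonyl oxygen. Gas phase, electronic energies, barriers from the reactant at its lowest located minimum; the geometries come from B3LYP-D3(BJ)/def2-SVP. -0.8 kcal/mol: by so much this step's barrier moves from M06-2X/def2-TZVP, 8.7 kcal/mol, to ωB97M-V/def2-TZVP, 7.9 kcal/mol. That move has a median of -0.9 kcal/mol in its class (146 steps computed alike) and runs from -1.8 kcal/mol to -0.5 kcal/mol in eight of ten: this step lies inside that span. With the median of the class added, the barrier at M06-2X/def2-TZVP met the one at ωB97M-V/def2-TZVP within 0.9 kcal/mol in eight of ten or more of the counted steps; the same sum and allowance serve for a next step computed alike. If nothing is added, this step's barrier at M06-2X/def2-TZVP is 0.8 kcal/mol off the one at ωB97M-V/def2-TZVP; the class's median added gives a sum of 7.8 kcal/mol, 0.1 kcal/mol away: within the allowance. This step is one of the 146 steps counted.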